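In the reaction `C[C@H:3]1[CH:9]=[C:8](c2ncco2)[CH2:1][C:7]1=[O:4]>>C/[CH:3]=[CH:9]\[C:8](c1ncco1)=[CH2:1].[C-:7]#[O+:4]`, the carbonyl carbon C7 stands between a methyl-bearing carbon, C3, and a methylene carbon, C1, and an oxazole ring sits on C8, the ring neighbour of C1.

As drawn, from left to right, this step is a cheletropic loss of carbon monoxide from a cyclic ketone to a diene.

The reactant is a cyclopentenone, and its five-membered ring runs through C3, C9, C8, C1 and C7 and back to C3. C7 carries the carbonyl oxygen O4. C3 bears the methyl group and one hydrogen, and it is the one stereocentre of the molecule. C9 bears one hydrogen and is joined to C8 by the double bond of the ring. C8 bears no hydrogen; its substituent is the oxazole, bonded through the oxazole carbon that lies between the nitrogen and the oxygen of that ring. C1 bears two hydrogens and links C8 to C7. Two bonds break, C3-C7 and C1-C7, and these are the two ring bonds of C7. The ring is open in the product, and C7 and O4 stand apart from the rest as carbon monoxide. C7-O4, a double bond in the ketone, is drawn as a triple bond there, with a formal negative charge on C7 and a formal positive charge on O4. In the open-chain diene, C9-C8 drops to a single bond, while C3-C9 and C8-C1 each rise to a double bond. C3 is now an alkene carbon whose methyl group stands cis to C8 as drawn, C1 is a terminal methylene carbon, and C8 still bears the oxazole.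

In this class one molecule passes through the saddle point; level, geometries and harmonic frequencies: B3LYP-D3(BJ)/def2-SVP, gas phase; both barriers count from the reactant at its lowest located minimum. The energy that vibrations keep at absolute zero, the zero-point energy, differs between starting point and saddle point: that difference is added. This reaction's barrier: 56.6 kcal/mol in electronic energy, 54.1 kcal/mol with zero-point energy; the correction is -2.5 kcal/mol. In the 383 reactions counted for this class the median correction is -2.5 kcal/mol, four in five from -2.8 kcal/mol to -2.3 kcal/mol. What to try on a further reaction of the class: take off 2.5 kcal/mol, allow a margin of 0.3 kcal/mol; at least four cases in five stayed inside that. Here: 56.6 kcal/mol less 2.5 kcal/mol leaves 54.1 kcal/mol, against 54.1 kcal/mol computed: 0.0 kcal/mol apart, inside the margin.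

How often such an estimate holds was counted on some computed cases of the class; for further cases it may hold less often.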